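`C1COC(/[CH:8]=[CH:9]/[CH2:6][B:4]2OCCO2)O1>>C1COC([C@@H:8]([CH:9]=[CH2:6])[B:4]2OCCO2)O1`

`Brc1ccc(/[CH:8]=[CH:9]/[CH2:6][B:4]2OCCO2)cc1>>Brc1ccc([C@H:8]([CH:9]=[CH2:6])[B:4]2OCCO2)cc1`

The two reactions drawn here belong to one class: read from left to right, each is a 1,3-borotropic shift of an allylboron compound.

The single change between the two structures is the group on C8: a 1,3-dioxolan-2-yl group in the 1,3-dioxolan-2-yl member and a 4-bromophenyl group in the 4-bromophenyl member. The rest of the two reactants is drawn alike. C8 is double-bonded to C9, C9 is bonded to the methylene carbon C6, and C6 carries the boron atom B4. B4 belongs to a five-membered ring of boron, two oxygen atoms and two carbon atoms, and this ring is the same on both sides of each reaction. In both reactions B4-C8 forms and B4-C6 breaks. Along the carbon chain, C6-C9 rises to a double bond and C9-C8 drops to a single bond. The varied group therefore stands directly on a reacting atom, the carbon that receives boron, and it stays bonded to that carbon. In the 1,3-dioxolan-2-yl member, C8 is attached to the ring carbon between the two oxygen atoms of a five-membered ring. In the 4-bromophenyl member, C8 is attached to a benzene ring that has bromine on the opposite ring carbon. Each product is a terminal alkene with C6 as its methylene end. Its C8 is a stereocentre bearing hydrogen, the vinyl group, B4 and the varied group.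

The numbers compared are electronic energies at B3LYP-D3(BJ)/def2-SVP; at 1.0 kcal/mol or less a gap counts as too close to call; both media are asked on one set of geometries, optimised in the gas phase; a barrier means, for both members, the height above the reactant at its lowest located minimum.

For the 1,3-dioxolan-2-yl member the barrier in the gas phase is 38.6 kcal/mol, for the 4-bromophenyl member it is 42.0 kcal/mol; the 1,3-dioxolan-2-yl member's is the lower by 3.4 kcal/mol.

The 1,3-dioxolan-2-yl member's barrier stands at 39.5 kcal/mol and the 4-bromophenyl member's at 42.1 kcal/mol in a conductor-like polarizable continuum model of acetonitrile, a gap of 2.6 kcal/mol with the 1,3-dioxolan-2-yl member as the lower.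

The barriers move by +0.9 kcal/mol for the 1,3-dioxolan-2-yl member and by +0.1 kcal/mol for the 4-bromophenyl member between the gas phase and the conductor-like model of acetonitrile; the gap between the two, counted as the 4-bromophenyl member's barrier less the 1,3-dioxolan-2-yl member's, changes from +3.4 kcal/mol to +2.6 kcal/mol, by 0.8 kcal/mol.

Taking the counted pairs of the class together, 90 pairs of 91 reactions, the same change of medium moves a barrier by 0.5 kcal/mol in the median and a pair's gap by 0.2 kcal/mol, sizes without sign; eight of ten gaps move by 0.4 kcal/mol or less; the order that is called in the gas phase, in 56 pairs, stands in the conductor-like model of acetonitrile in 54, is turned round in none and is too close to call in 2; this pair is one of those counted.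

When a further pair of the class is taken up, carry the gap over from the gas phase to the conductor-like model of acetonitrile unchanged and allow 0.4 kcal/mol, which covers eight cases of ten; a barrier by itself moves by 0.5 kcal/mol in the median, at least twice as far as a gap (0.2 kcal/mol); these numbers are on the change of medium alone, not on how true the continuum model is.

For this pair the gap's move is 0.8 kcal/mol: beyond the 0.4 kcal/mol of eight in ten; and the order stands: the lower barrier is the 1,3-dioxolan-2-yl member's in the gas phase and in the conductor-like model of acetonitrile.

How often such an estimate holds was counted on some computed cases of the class; for further cases it may hold less often.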